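The cyanomethyl member is `N#CC[C@H:8]1[CH2:3][C:5](=O)[O:4]1>>N#CC[CH:8]=[CH2:3].O=[C:5]=[O:4]`, and the propyl member is `CCC[C@H:8]1[CH2:3][C:5](=O)[O:4]1>>CCC[CH:8]=[CH2:3].O=[C:5]=[O:4]`. One class holds both reactions shown: taken from left to right as drawn, either one is a loss of carbon dioxide from a beta-lactone ([2+2] cycloreversion to an alkene).

Both members share the same reacting core. On the left-hand side stands one beta-lactone, whose four-membered ring runs through C8, C3, C5 and O4, with a carbonyl oxygen on C5. On the right-hand side stand two molecules, an alkene and carbon dioxide. The bonds C3-C5 and C8-O4 are gone. C3-C8 rises to a double bond, and this is the alkene's double bond. O4-C5 also rises to a double bond, and with the carbonyl oxygen on C5 it completes carbon dioxide. The one group that is changed stands on C8, an atom whose bonds change: on the left-hand side C8 is a ring carbon, and on the right-hand side it is an alkene carbon. The propyl member has a propyl group there. In the cyanomethyl member a methylene carbon on C8 carries the cyano group, which stands one carbon away from C8. Carbon dioxide carries neither group.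

In the solvent model no structure is relaxed again: reactants and products stand as optimised in the gas phase; a reaction energy is, for both members, the difference between the separate, relaxed molecules of the two sides, left-hand side subtracted from right-hand side; which member has the lower, that is the more negative, reaction energy is said only for differences above 1.0 kcal/mol; only the medium changes; the reaction energies stay electronic and at B3LYP-D3(BJ)/def2-SVP. In the gas phase the reaction energy of the cyanomethyl member is -9.2 kcal/mol and that of the propyl member -6.9 kcal/mol; the cyanomethyl member's reaction energy is the lower of the two, by 2.3 kcal/mol. In a conductor-like polarizable continuum model of toluene the cyanomethyl member shows a reaction energy of -7.4 kcal/mol, the propyl member one of -5.0 kcal/mol; the cyanomethyl member's reaction energy is the lower of the two, by 2.4 kcal/mol. Run the propyl member's reaction forwards and the cyanomethyl member's backwards, on paper: the energy of that exchange is the propyl member's reaction energy less the cyanomethyl member's. From the gas phase to the conductor-like model of toluene, +1.8 kcal/mol is the shift of the cyanomethyl member's reaction energy and +1.9 kcal/mol that of the propyl member's: the difference goes from +2.3 kcal/mol to +2.4 kcal/mol, a change of 0.1 kcal/mol. Within the class (196 counted pairs from 106 reactions), the median sizes are 1.4 kcal/mol for the shift of a reaction energy and 0.3 kcal/mol for the change of a difference; in eight pairs out of ten the change stays at 0.5 kcal/mol or less; a lower member is named in the gas phase in 140 pairs; in the conductor-like model of toluene that member stays lower in 133, gives way in none, and the call is too close in 7; this pair is part of that count. If the pair is a new one of this class, carry the difference in the gas phase over unchanged; eight times out of ten the difference in the conductor-like model of toluene lies within 0.5 kcal/mol of that; in 133 of the 140 ranked pairs the lower member stays the same; single reaction energies are shifted at least twice as much, 1.4 kcal/mol against 0.3 kcal/mol in the median; the 0.5 kcal/mol reflects how the differences scatter, not how accurate the continuum model is. For this pair the rule is off by 0.1 kcal/mol, a miss within the 0.5 kcal/mol that covers eight pairs in ten; in the gas phase as in the conductor-like model of toluene, the lower reaction energy belongs to the cyanomethyl member.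

How often such an estimate holds was counted on some computed cases of the class; for further cases it may hold less often.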